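`[CH2:9]=[CH:8][CH:2]=[CH2:1].CN(C)C(=O)[CH:3]=[CH2:5]`

The forecaster thought at once of a cycloaddition in which a four-carbon diene meets the alkene of a dimethylamide. The drawn structures show what must happen. C9-C5 forms and C1-C3 forms, so a ring of six atoms closes. In the diene unit C9-C8 drops to a single bond, C2-C1 drops to a single bond, and C8-C2 rises to a double bond. In the other molecule C5-C3 drops to a single bond. To fix the names, partner A is `[CH2:9]=[CH:8][CH:2]=[CH2:1]`, which bears C1, C2, C8 and C9, and partner B is `[CH2:5]=[CH:3]C(=O)N(C)C`, which bears C3 and C5. C3 bears the dimethylamide group, and C5 is a methylene end.

On the barrier, the forecaster reasoned that an amide carbonyl pulls on the double bond only weakly, because the nitrogen lone pair was thought to give electron density back into the carbonyl. The forecaster concluded that the climb should lie below that of an alkene without any such group, though it expected no wide margin. On the geometry, the forecaster held that the two new bonds would be unequal at the saddle point. It reasoned that the methylene end would be the electron-poorer and more accessible carbon, so that C9-C5 should be the shorter contact and C1-C3 the longer one. The forecaster judged both contacts long against a finished single bond, and it expected the transition state to lie early along the path.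

The calculation treats the endo approach, with the amide carbonyl s-cis to the C5-C3 double bond, and the path runs in one stage. At the saddle point the calculation gives C9-C5 at 2.10 Å and C1-C3 at 2.45 Å at the transition state, and the vibrational analysis gives a single imaginary frequency of 454i cm-1. At the far side the calculation gives a C9-C5 distance of 1.54 Å at the product end of the path and a C1-C3 distance of 1.56 Å. A convention is needed for what the bonds have done by then: by bond order is meant the Wiberg bond order in the IAO basis, by charge the IAO charge, at B3LYP-D3(BJ)/def2-SVP. By that scale, the two forming bonds have made 36% of their change in bond order on average at the transition state. A convention for the energies is needed as well: unless something else is named, an energy here is an electronic energy at ωB97M-V/def2-TZVP on geometries from B3LYP-D3(BJ)/def2-SVP in the gas phase, and a barrier is counted from the separated molecules. The calculation then gives a 17.0 kcal/mol barrier in electronic energy above the separated molecules at ωB97M-V/def2-TZVP//B3LYP-D3(BJ)/def2-SVP in the gas phase. For the whole step it gives a reaction energy of -47.3 kcal/mol in electronic energy between the separate, relaxed molecules of the two sides at ωB97M-V/def2-TZVP//B3LYP-D3(BJ)/def2-SVP in the gas phase.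

The guesses can now be taken one at a time. On the height of the climb, the blind forecast of 21.0 kcal/mol for the barrier in electronic energy above the separated molecules at ωB97M-V/def2-TZVP//B3LYP-D3(BJ)/def2-SVP in the gas phase came out 4.0 kcal/mol too high. On the contact at the methylene end, the blind forecast of 2.15 Å for C9-C5 at the transition state came out 0.05 Å too long, which counts as a hit. On the contact at the carbon that bears the dimethylamide group, the forecast of 2.35 Å for C1-C3 came out 0.10 Å too short, which counts as a hit. On the place of the saddle point along the path, the blind forecast that the transition state would be early holds: the transition state is early.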